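On seeing `O(C[C@H]1N(C(=O)C(C)([C:5]([O-:9])=O)C)CCS1)c1ccccc1OC.[CH3:3][Br:2]>>C(N1[C@@H](SCC1)COc1ccccc1OC)(=O)C([C:5]([O:9][CH3:3])=O)(C)C.[Br-:2]` the forecaster thought that O9 would attack C3 from the back as bromide left. The change drawn is a substitution of halide by a carboxylate. The drawn substrate carries its negative charge on O9 of the carboxylate group at C5, and the bromomethane has C3 bonded to Br2. The amide nitrogen of the substrate lies in a five-membered ring that also holds a sulfur atom. As drawn, O9-C3 forms and C3-Br2 breaks.

The forecaster reasoned that the localized charge on the carboxylate would make it a strong nucleophile. It reasoned that large and diffuse bromide would be a far better home for the charge and that the step should release energy. A methyl carbon should offer easy access to O9, and the gem-dimethyl carbon next to C5 was thought to add little cost. The neighbouring amide carbonyl should weaken the carboxylate slightly by drawing electron density away. Weak contacts between the methyl hydrogens and the carboxylate were expected to lower the reactant reference and add to the climb. The forecaster assumed that free-energy corrections between reactant and saddle point would be small. Because the step should release energy, the saddle point was expected to lie somewhat early, with both partners close enough for charge transfer. The forecaster concluded with one figure for the barrier and one distance each for O9-C3 and C3-Br2 in the transition structure.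

The source of both geometries and energies is OrbMol v2 (a neural network potential). Values are gas-phase free energy (Grimme's treatment of low modes, 298 K, 1 atm), measured from the complex of both partners, save where noted. How high is the step? The calculation arrives at a barrier of 16.1 kcal/mol. The blind forecast of 13.0 kcal/mol for the barrier lies 3.1 kcal/mol under the calculated value. One initial conformer stands behind the barrier.

The geometry comes next. GFN2-xTB gave both the charges and the Wiberg bond orders. The computed structure carries an O9-C3 bond order of 0.31 at the transition state, a C3-Br2 bond order of 0.58 and a C5-O9 bond order of 1.39. Now the distances. For the bond to bromine the optimised structures have C3-Br2 of length 1.96 Å in the path's first minimum and C3-Br2 measuring 2.40 Å in the transition structure. The guess of 2.30 Å for C3-Br2 is 0.10 Å shorter than the calculated value. The new bond to the methyl carbon shows O9-C3 at 1.46 Å at the product end and O9-C3 measuring 2.02 Å in the transition state. The forecast of 2.03 Å for O9-C3 is 0.01 Å longer than the calculated value. The potential mimics ωB97M-V/def2-TZVPD.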